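What has to happen to the bonds in `CC(C)(C)[C:3](=O)[O:6]/[CH:4]=[CH:8]\[CH:9]=[N:5]\C>>CC(C)(C)[C:3](=O)[N:5](C)/[CH:9]=[CH:8]\[CH:4]=[O:6]`, and how high is the barrier for it?

N5-C3 has to form and O6-C3 has to break. The step drawn here, read from left to right, is a 1,5-shift of an acyl group from oxygen to nitrogen. C3 is the carbonyl carbon of an ester: it bears a tert-butyl group and its carbonyl oxygen, and its single bond to O6 joins the acyl group to the chain. Along that chain, O6 sits on C4, a double bond links C4 and C8, a single bond links C8 and C9, and C9 carries a double bond to N5, an imine nitrogen with a methyl group on it. The double bond between C4 and C8 is drawn cis, with O6 and C9 on the same side. Each of C4, C8 and C9 bears one hydrogen. In the product, N5 bears the methyl group, C9 and the acyl group, and is now the nitrogen of an amide. N5-C9 drops to a single bond, C9-C8 rises to a double bond, C8-C4 drops to a single bond and C4-O6 rises to a double bond, leaving an aldehyde at C4.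

Geometries from B3LYP-D3(BJ)/def2-SVP; on them electronic energies in the gas phase, barriers from the reactant at its lowest located minimum. -4.3 kcal/mol: by so much this step's barrier moves from B3LYP/def2-SVP, 16.5 kcal/mol, to B3LYP-D3(BJ)/def2-SVP, 12.2 kcal/mol. Among the 146 steps of its class computed alike the median move is -3.3 kcal/mol; between -4.8 kcal/mol and -0.8 kcal/mol lie eight of ten: this step lies inside that span. To estimate the barrier at B3LYP-D3(BJ)/def2-SVP of a next step computed alike, take its barrier at B3LYP/def2-SVP, add the median of the class and keep 2.5 kcal/mol as allowance; eight of ten or more of the counted steps lay inside. With nothing added this step's barriers at B3LYP/def2-SVP and at B3LYP-D3(BJ)/def2-SVP lie 4.3 kcal/mol apart; adding the median gives 13.2 kcal/mol and leaves 1.0 kcal/mol: within the allowance. This step is itself among the 146 steps counted.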